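`C[C@@H:1]1[CH:4]=[C:8](C(=O)C(F)(F)F)[CH2:5][N:6]=[N:2]1>>C/[CH:1]=[CH:4]\[C:8](C(=O)C(F)(F)F)=[CH2:5].[N:6]#[N:2]`

`C[C@H:1]1[CH:4]=[C:8](c2cc(F)cc(F)c2)[CH2:5][N:6]=[N:2]1>>C/[CH:1]=[CH:4]\[C:8](c1cc(F)cc(F)c1)=[CH2:5].[N:6]#[N:2]`

Read from left to right, both reactions drawn here are of one class: each is a retro-Diels-Alder loss of dinitrogen from a 3,6-dihydropyridazine to a diene.

The change to look at between the two drawings is the group on C8. The trifluoroacetyl member carries a ketone carbonyl there, its carbon bonded to C8 and to a trifluoromethyl group. The 3,5-difluorophenyl member carries a benzene ring there, bonded through one ring carbon, with a fluorine on each of the two meta positions.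

Each starting material is a six-membered ring with two neighbouring nitrogen atoms joined by a double bond. Going round by label, C1 bears a methyl group and a hydrogen and is bonded to N2; N2 is double-bonded to N6; N6 is bonded to the methylene carbon C5; C5 is bonded to C8; C8 is double-bonded to C4; and C4 closes the ring back to C1.

In both reactions two bonds break, C1-N2 and C5-N6, and no bond forms between atoms that were unbonded. The N6-N2 double bond becomes a triple bond. C1-C4 rises to a double bond, C8-C5 rises to a double bond, and C4-C8 drops to a single bond. C8 keeps all its neighbours: neither breaking bond touches it, and it stands right next to C5, one end of C5-N6. The products in each case are dinitrogen and an open-chain diene, with C5 as its terminal methylene carbon and the varied group still on C8.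

One set of geometries, from B3LYP-D3(BJ)/def2-SVP, serves both levels; either member's barrier starts from the reactant at its lowest located minimum; gaps of 1.0 kcal/mol or less are left uncalled; electronic energy and the gas phase apply to every barrier here.

The trifluoroacetyl member comes to a barrier of 14.9 kcal/mol at M06-2X/def2-TZVP, the 3,5-difluorophenyl member to one of 16.3 kcal/mol: the trifluoroacetyl member has the lower barrier, by 1.4 kcal/mol.

At ωB97M-V/def2-TZVP the calculation gives 16.2 kcal/mol for the trifluoroacetyl member and 17.5 kcal/mol for the 3,5-difluorophenyl member, a gap of 1.3 kcal/mol with the trifluoroacetyl member as the lower.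

The barriers move by +1.3 kcal/mol for the trifluoroacetyl member and by +1.2 kcal/mol for the 3,5-difluorophenyl member between M06-2X/def2-TZVP and ωB97M-V/def2-TZVP; with its sign, as the 3,5-difluorophenyl member's barrier less the trifluoroacetyl member's, the gap reads +1.4 kcal/mol and then +1.3 kcal/mol: a move of 0.1 kcal/mol.

Across 315 counted pairs of 253 reactions in this class, a gap moves by 0.2 kcal/mol in the median where a barrier moves by 1.1 kcal/mol (sizes alone), and by 0.3 kcal/mol or less in eight pairs of ten; of the 146 pairs whose gap is called at M06-2X/def2-TZVP, the order at ωB97M-V/def2-TZVP is the same in 133, the reverse in none and too close to call in 13; this pair is among those counted.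

With a further pair of the class in view, what the gap is at M06-2X/def2-TZVP serves as the estimate at ωB97M-V/def2-TZVP, and eight of ten stay within 0.3 kcal/mol of that; a single barrier is another matter: its median move, 1.1 kcal/mol, is at least twice the gap's, 0.2 kcal/mol; none of these numbers says how accurate either level is.

Worked on this pair: a move of 0.1 kcal/mol, within the allowance of 0.3 kcal/mol; the pair's order holds: the trifluoroacetyl member has the lower barrier at M06-2X/def2-TZVP and at ωB97M-V/def2-TZVP.

How often such an estimate holds was counted on some computed cases of the class; for further cases it may hold less often.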